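The bond to make in `CC[C:1](/[CH:7]=[CH:8]\[CH:2]=[CH:9]\C)=[C:4]=O>>CC[C:1]1=[CH:7][CH:8]=[CH:2][C@@H:9](C)[C:4]1=O` is C4-C9; C4-C1, C7-C8 and C2-C9 each drop to a single bond, while C1-C7 and C8-C2 each rise to a double bond. The step drawn here, read from left to right, is a six-electron ring closure of a dienylketene to a cyclohexa-2,4-dienone. Reactant notes: C4 is the ketene carbon, double-bonded to the oxygen, and its one other neighbour is C1. C1 bears an ethyl group and starts the dienyl chain, which runs C7, C8, C2, C9. C9 is the other end of that chain and bears a hydrogen and a methyl group. The C7-C8 double bond is drawn cis, with C1 and C2 on the same side; on the C2-C9 double bond, the methyl group is drawn trans to C8. New in the product is a six-membered carbocycle made of C1, C7, C8, C2, C9 and C4. C4 is now a ketone carbon, bonded to C1, C9 and the oxygen. C9 is a stereocentre, drawn as one enantiomer, with its hydrogen, its methyl group, C2 and C4 around it. Barriers from the reactant at its lowest located minimum, in electronic energy, in the gas phase, on geometries optimised at B3LYP-D3(BJ)/def2-SVP. Between M06-2X/def2-TZVP and ωB97M-V/def2-TZVP this step's barrier moves by -0.7 kcal/mol: from 11.9 kcal/mol to 11.2 kcal/mol. In its class, 115 steps computed alike, the same change comes to -0.7 kcal/mol in the median and to between -1.1 kcal/mol and -0.4 kcal/mol in eight of ten: this step lies inside that span. For a next step computed alike expect the barrier at ωB97M-V/def2-TZVP within 0.4 kcal/mol of its barrier at M06-2X/def2-TZVP plus the class's median: in the class itself that held for eight of ten or more of the steps. On this step itself the barrier at M06-2X/def2-TZVP lies 0.7 kcal/mol from the one at ωB97M-V/def2-TZVP; the median added brings it to 11.2 kcal/mol, 0.0 kcal/mol away: within the allowance. The 115 steps counted include this step.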